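`CC(=O)[CH:1]=[N+:5]=[N-:8].FC(F)(F)[C:9]#[CH:7]>>CC(=O)[C@@H:1]1[N:5]=[N:8][CH:7]=[C:9]1C(F)(F)F`

`c1ccc([CH:1]=[N+:5]=[N-:8])cc1.FC(F)(F)[C:9]#[CH:7]>>FC(F)(F)[C:9]1=[CH:7][N:8]=[N:5][C@@H:1]1c1ccccc1`

Each of the two reactions drawn here, read from left to right, is a 1,3-dipolar cycloaddition of a diazo compound to an alkyne.

The acetyl member and the phenyl member share one partner: a terminal alkyne with a trifluoromethyl group on C9 and a hydrogen on C7. They also share the diazo unit, a chain of C1, N5 and N8, with a hydrogen on C1, a formal positive charge on N5 and a formal negative charge on N8. In both, C1 of the diazo compound meets C9, and N8 meets C7. So two new bonds form, C1-C9 and N8-C7. Nothing breaks outright as drawn: C1-N5 drops to a single bond and C9-C7 drops to a double bond.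

The one group that differs sits on C1. The acetyl member carries an acetyl group there, a carbonyl carbon bearing a methyl group and joined straight to C1. The phenyl member carries a phenyl ring there, joined to C1 through one of its ring carbons. C1 gains a bond in the reaction, so the changed group stands directly on a reacting atom.

Each product is a five-membered ring of C1, N5, N8, C7 and C9, with the two nitrogens side by side. C1 is now a ring carbon holding its hydrogen and the acetyl or phenyl group, bonded to N5 and C9. C9 keeps the trifluoromethyl group and C7 keeps its hydrogen.

A gap is called only where it is larger than 1.0 kcal/mol; the geometries come from B3LYP-D3(BJ)/def2-SVP for both kinds of energy, the harmonic frequencies from the same level; the numbers compared are barriers at B3LYP-D3(BJ)/def2-SVP in the gas phase; the zero of both barriers is the separated molecules; the free energies are for 298.15 K, each molecule taken as an ideal gas at 1 atm; the free energy, unlike the electronic energy, counts that two separate molecules give up free motion to reach one saddle point.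

In electronic energy one finds a barrier of 11.2 kcal/mol for the acetyl member and of 6.4 kcal/mol for the phenyl member: the two lie 4.8 kcal/mol apart, and the phenyl member has the lower barrier.

The acetyl member comes to a barrier of 24.9 kcal/mol in free energy, the phenyl member to one of 19.3 kcal/mol; the gap is 5.6 kcal/mol, and the lower barrier is the phenyl member's.

Going from electronic energy to free energy, the barrier of the acetyl member moves by +13.7 kcal/mol, that of the phenyl member by +12.9 kcal/mol: the gap (the phenyl member's barrier less the acetyl member's) goes from -4.8 kcal/mol to -5.6 kcal/mol and so moves by 0.8 kcal/mol.

Over 327 counted pairs, made of 313 reactions of this class, the sizes of the moves have these medians: 12.8 kcal/mol for a barrier, 0.6 kcal/mol for a gap; for eight of ten gaps the move is 1.1 kcal/mol or less; 226 of the pairs have a gap that is called in electronic energy: in free energy the order is kept in 196 of these, turned round in none and too close to call in 30; this pair is one of those counted.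

With a further pair of the class in view, what the gap is in electronic energy serves as the estimate in free energy, and eight of ten stay within 1.1 kcal/mol of that; a barrier by itself moves by 12.8 kcal/mol in the median, at least twice as far as a gap (0.6 kcal/mol); these numbers leave aside how near the harmonic treatment comes to the truth.

This pair's own move of the gap, 0.8 kcal/mol, lies within the 1.1 kcal/mol that covers eight cases of ten; the order of the two holds, with the phenyl member the lower in electronic energy as in free energy.

How often such an estimate holds was counted on some computed cases of the class; for further cases it may hold less often.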